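Notes to self on the allyl cyanate step, `c1cc([C@@H:4]([CH:9]=[CH2:6])[O:1][C:2]#[N:7])ccn1>>c1cc(/[CH:4]=[CH:9]\[CH2:6][N:7]=[C:2]=[O:1])ccn1`.

Start with what the drawing of `c1cc([C@@H:4]([CH:9]=[CH2:6])[O:1][C:2]#[N:7])ccn1` shows. C4 is the carbon that carries everything: a pyridyl ring attached through the ring position opposite the ring nitrogen, the vinyl group C9 and C6, and the oxygen O1. O1 in turn holds the cyano carbon C2, which is triply bonded to N7. C6 is a terminal methylene end with nothing else on it. N7 is the free end of the cyanate group.

Now the product, `c1cc(/[CH:4]=[CH:9]\[CH2:6][N:7]=[C:2]=[O:1])ccn1`. N7-C6 forms, so nitrogen ends up on the former methylene end. O1-C4 breaks, so C4 gives up its oxygen. C4-C9 rises to a double bond and now sits next to the pyridyl ring. C9-C6 drops to a single bond. Within the old cyanate group, C2-O1 rises to a double bond, and N7-C2, drawn triple in the reactant, is drawn double in the product; the result is an isocyanate group on C6. Counting the atoms involved, O1, C2, N7, C6, C9, C4: at the saddle point the reacting atoms form a ring of six atoms.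

The saddle point and the minima on both sides were optimised at B3LYP-D3(BJ)/def2-SVP in the gas phase. All other levels are single points on those geometries.

Questions to keep open. How high is the barrier at the geometry's own level? What do the other levels give for the same saddle point? What does the reaction energy come to? How far does each level shift the barrier?

Convention before any energy: barriers are counted from the reactant at its lowest located minimum; unless something else is named they are given in electronic energy, in the gas phase, at B3LYP-D3(BJ)/def2-SVP.

For the climb to the saddle point, the barrier in electronic energy above the reactant at its lowest located minimum in the gas phase, always with the saddle point and the minima on both sides as optimised at B3LYP-D3(BJ)/def2-SVP, comes to 13.0 kcal/mol at B3LYP-D3(BJ)/def2-SVP, 14.0 kcal/mol at B3LYP/6-31G(d), 15.7 kcal/mol at B3LYP/def2-SVP, 16.7 kcal/mol at PBE0-D3(BJ)/def2-SVP, 14.9 kcal/mol at PBE0-D3(BJ)/def2-TZVP and 20.3 kcal/mol at ωB97X-D/def2-SVP.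

Reaction energies next, in the same order of levels. The geometry's own level yields a reaction energy in electronic energy between the separate, relaxed molecules of the two sides at B3LYP-D3(BJ)/def2-SVP in the gas phase that comes to -33.5 kcal/mol. Then comes a reaction energy in electronic energy between the separate, relaxed molecules of the two sides at B3LYP/6-31G(d)//B3LYP-D3(BJ)/def2-SVP in the gas phase that comes to -30.8 kcal/mol. With the dispersion term left off I have a reaction energy in electronic energy between the separate, relaxed molecules of the two sides at B3LYP/def2-SVP//B3LYP-D3(BJ)/def2-SVP in the gas phase that comes to -33.3 kcal/mol. The next level has a reaction energy in electronic energy between the separate, relaxed molecules of the two sides at PBE0-D3(BJ)/def2-SVP//B3LYP-D3(BJ)/def2-SVP in the gas phase that comes to -35.4 kcal/mol. Its triple-zeta partner has a reaction energy in electronic energy between the separate, relaxed molecules of the two sides at PBE0-D3(BJ)/def2-TZVP//B3LYP-D3(BJ)/def2-SVP in the gas phase that comes to -32.9 kcal/mol. The final entry is a reaction energy in electronic energy between the separate, relaxed molecules of the two sides at ωB97X-D/def2-SVP//B3LYP-D3(BJ)/def2-SVP in the gas phase that comes to -33.7 kcal/mol.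

Now the shifts of the barrier against the geometry's own level. To begin, going from B3LYP-D3(BJ)/def2-SVP to B3LYP/6-31G(d)//B3LYP-D3(BJ)/def2-SVP, in electronic energy in the gas phase, moves the barrier, counted from the reactant at its lowest located minimum, by 0.9 kcal/mol, which counts as about the same. On the dispersion term, at B3LYP-D3(BJ)/def2-SVP, in electronic energy, the D3(BJ) dispersion term lowers the barrier, counted from the reactant at its lowest located minimum, by 2.7 kcal/mol. Next, going from B3LYP-D3(BJ)/def2-SVP to PBE0-D3(BJ)/def2-SVP//B3LYP-D3(BJ)/def2-SVP, in electronic energy in the gas phase, raises the barrier, counted from the reactant at its lowest located minimum, by 3.7 kcal/mol. Then, going from B3LYP-D3(BJ)/def2-SVP to PBE0-D3(BJ)/def2-TZVP//B3LYP-D3(BJ)/def2-SVP, in electronic energy in the gas phase, raises the barrier, counted from the reactant at its lowest located minimum, by 1.9 kcal/mol. Finally, going from B3LYP-D3(BJ)/def2-SVP to ωB97X-D/def2-SVP//B3LYP-D3(BJ)/def2-SVP, in electronic energy in the gas phase, raises the barrier, counted from the reactant at its lowest located minimum, by 7.2 kcal/mol.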